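In `NC(N)(C[CH2:6][CH2:5][OH:4])[C:1](O)=[O:8]>>NC1(N)C[CH2:6][C:1]1(O)[OH:8].[O:4]=[CH2:5]`, the bonds C6-C1 and O8-H4 have to be made, and the bonds C5-C6 and O4-H4 have to be broken. The bonds that change in this step: a carbon-carbon bond forms, a hydrogen-oxygen bond forms, a carbon-carbon bond breaks, a hydrogen-oxygen bond breaks, a carbon-oxygen single bond becomes a double bond and a carbon-oxygen double bond becomes a single bond; the members of its class, steps that start from one molecule, drawn from two public data sets and recomputed here, share this pattern. The sorting looks at the changing bonds and at which of them share an atom, at nothing beyond in the molecule; the members hold up to 10 non-hydrogen atoms.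

The reactant `NC(N)(C[CH2:6][CH2:5][OH:4])[C:1](=[O:8])O` is an open-chain carboxylic acid. Its carboxyl carbon C1 bears a hydroxyl group and the doubly bonded oxygen O8, and it is joined to a carbon that carries two amino groups. That diamino carbon also carries a chain of three methylene carbons: an unlabelled one, then C6, then C5. At C5 the chain ends in the hydroxyl oxygen O4 with its hydrogen H4. Between C1 and C6 stand the diamino carbon and the unlabelled methylene carbon, so C6-C1 closes a ring of four carbons. H4 leaves O4 and ends on O8, where C1-O8 drops to a single bond. C5-C6 breaks, and C5 goes off with O4 as a separate molecule, in which C5-O4 rises to a double bond. At the saddle point the reacting atoms C1, C6, C5, O4, H4 and O8 form a ring of six atoms. The products are `NC1(N)C[CH2:6][C:1]1(O)[OH:8]`, a cyclobutane in which C1 now bears two hydroxyl groups beside its two ring bonds, with C6 a ring methylene carbon, and formaldehyde, `C=O`.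

Electronic energies in the gas phase, barriers from the minimum at the reactant end of the path; both levels on geometries from B3LYP-D3(BJ)/def2-SVP. The barrier of this step: 81.2 kcal/mol at B3LYP/def2-SVP; 80.7 kcal/mol at B3LYP-D3(BJ)/def2-SVP; the move, -0.5 kcal/mol. Of its class 178 steps are computed alike: for them that move has a median of -0.9 kcal/mol, and eight of ten lie between -1.9 kcal/mol and 0.0 kcal/mol: this step lies inside that span. A median move of -0.9 kcal/mol is less than the scatter around it: the allowance counts for more than the median; for a next step computed alike expect the barrier at B3LYP-D3(BJ)/def2-SVP within 1.0 kcal/mol of its barrier at B3LYP/def2-SVP plus the class's median: in the class itself that held for eight of ten or more of the steps. For this step the sum of 81.2 kcal/mol and the median is 80.3 kcal/mol; the barrier at B3LYP-D3(BJ)/def2-SVP is 80.7 kcal/mol, 0.4 kcal/mol away, within the allowance; without the median the distance is 0.5 kcal/mol. This step is one of the 178 steps counted.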